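Start with the groups on and next to the reacting atoms, as drawn: `N#Cc1ccc(/[C:2]([CH:4]=[CH2:1])=[CH:9]/[CH:5]=[C:6]=O)cc1>>N#Cc1ccc([C:2]2=[CH:4][CH2:1][C:6](=O)[CH:5]=[CH:9]2)cc1`. As drawn, from left to right, this step is a six-electron ring closure of a dienylketene to a cyclohexa-2,4-dienone.

Left side, one open chain, read from the methylene end. C1 carries two hydrogens and is doubly bonded to C4, which carries one hydrogen. C4 is singly bonded to C2, and C2 has no hydrogen: it bears a benzene ring with a cyano group para to the point of attachment, and it is doubly bonded to C9. Then comes C9, with one hydrogen, singly bonded to C5, also with one hydrogen. C5 is doubly bonded to C6, the ketene carbon, which has no hydrogen and a double bond to oxygen on its other side.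

Right side, a six-membered carbon ring. C6 is now a carbonyl carbon with ring neighbours C5 and C1, and C1 is a methylene between C6 and C4. The cyano-bearing benzene ring sits on C2, three bonds from C6 either way round.

Bond by bond: C6-C1 forms, joining the two ends of the chain, and it is the one new bond on the product side. Nothing is gone outright: no bond breaks as drawn. The remaining changes are in bond type. C4-C1 drops to a single bond, C2-C4 rises to a double bond, C9-C2 drops to a single bond, C5-C9 rises to a double bond, and C6-C5 drops to a single bond.

One set of geometries, optimised at B3LYP-D3(BJ)/def2-SVP, serves both levels; by reaction energy is meant the difference between the minima at the two ends of the path; the comparison is of electronic energies in the gas phase. For this step the calculation gives a reaction energy of -26.1 kcal/mol at M06-2X/def2-TZVP and of -28.2 kcal/mol at ωB97M-V/def2-TZVP, a shift of -2.1 kcal/mol. Over 67 counted steps of this class, the same change of level shifts the reaction energy by -2.0 kcal/mol in the median, by -2.4 kcal/mol to -1.8 kcal/mol in eight of ten; among those counted, this step lies inside that span. For a further step in this class, take 2.0 kcal/mol off its reaction energy at M06-2X/def2-TZVP to estimate the one at ωB97M-V/def2-TZVP; the margin is 0.4 kcal/mol (how far the span above reaches from its median); the margin tells how well the one level can stand in for the other in this class, not how accurate either is. This step by the rule: -26.1 kcal/mol less 2.0 kcal/mol comes to -28.1 kcal/mol; the value computed at ωB97M-V/def2-TZVP is -28.2 kcal/mol; the difference, 0.1 kcal/mol, is inside the margin.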